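What the forecaster could see was the pair of drawn reactants, `C[C:8](N)=[O:2]` and `C[CH2:9]O`, the drawn product `C[C@@:8](N)([OH:2])[C@H:9](C)O`, and the list of bonds that change. What stayed hidden was every number of the calculation: no geometry of the saddle point, no bond order, no energy. The drawings themselves say this much. C9 carries a methyl group, a hydroxyl group and H9. C8 carries a methyl group, an amino group and the doubly bonded O2. In the product C9-C8 forms, H9-O2 forms, and C9-H9 breaks. The four reacting atoms C9, H9, O2 and C8 close a ring of four at the transition state.

From this the forecaster reasoned toward a demanding step. It reasoned that a four-membered ring would force the hydrogen to shift on a bent line between C9 and O2. The forecaster argued that the carbon-carbon bond would have to form alongside, so that all three partial bonds should be poorly bonded at once. The amino group on C8 was thought to feed electron density into the carbonyl carbon, and the forecaster judged that this carbon should be a reluctant electrophile. The hydroxyl group on C9 was expected to loosen the bond to H9 somewhat, but the forecaster thought that this help could not outweigh the cost of the ring. On the energy balance, the forecaster reasoned that the bonds made should not repay the bonds given up, the stabilisation of the amide included. It concluded that the transition state should look like the product, with the bond from C9 to H9 well stretched and the bond from H9 to O2 fairly short.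

Now the geometry as calculated. The saddle point shows 2.36 Å for C9-C8 and 1.14 Å for H9-O2 and 1.63 Å for C9-H9 at the transition state. A word on terms is needed for what comes next: by bond order is meant the Wiberg bond order in the IAO basis, by charge the IAO charge, at B3LYP-D3(BJ)/def2-SVP on the data set's geometries. The four bonds of the ring can then be taken in turn. The calculation gives a bond order of 0.22 for C9-C8 at the transition state, a bond order of 0.46 for H9-O2 and a bond order of 0.26 for C9-H9. For the carbonyl bond it gives a bond order of 1.12 for C8-O2. On how much of its change each bond has made: C9-C8 has made 23% of its change in bond order, H9-O2 has made 56% of its change in bond order, and C9-H9 has made 73% of its change in bond order. On the carbon-carbon bond set against the two bonds to hydrogen: H9-O2 is further along than C9-C8 at the transition state, and at the transition state, C9-C8 is less advanced than C9-H9. On the average, the three forming and breaking bonds have made 50% of their change in bond order on average at the transition state. The calculation also gives a synchronicity of 0.73 at the transition state. The charges in the ring come out as a charge of -0.22 e on C9 at the transition state and a charge of 0.32 e on H9, beside a charge of -0.58 e on O2 and a charge of 0.49 e on C8.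

The energies need their convention stated: barriers are counted from the separate reactants, each as the data set optimised it on its own; unless something else is named they are given in electronic energy, in the gas phase, at B3LYP-D3/TZVP. The RGD1 data set reports no path followed from this saddle point at a DFT level; it assigned the saddle point to this reaction with a trained classifier; the energies, at B3LYP-D3/TZVP, are the set's own, and the bond orders and charges are ours, at B3LYP-D3(BJ)/def2-SVP on the set's geometries. For the addition the calculation gives a 77.4 kcal/mol barrier in electronic energy at B3LYP-D3/TZVP in the gas phase (above the separate reactants, each as the data set optimised it on its own). The balance between the two sides is a 4.8 kcal/mol reaction energy in electronic energy at B3LYP-D3/TZVP in the gas phase (between the molecules of the two sides, each as the data set optimised it on its own). For the way back the calculation gives a reverse barrier in electronic energy at B3LYP-D3/TZVP in the gas phase (above the product as the data set optimised it on its own) that comes to 72.7 kcal/mol.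

The verdicts can be taken item by item. On the barrier: the blind forecast of 62.0 kcal/mol for the barrier in electronic energy at B3LYP-D3/TZVP in the gas phase (above the separate reactants, each as the data set optimised it on its own) lies 15.4 kcal/mol under the calculated value. On the bond that forms to oxygen: the blind forecast of 1.30 Å for H9-O2 at the transition state is 0.16 Å longer than the calculated value. On the bond that breaks at carbon: the forecast of 1.40 Å for C9-H9 is 0.23 Å shorter than the calculated value. On the position of the transition state: the blind forecast that the transition state would be late does not hold: this is a central transition state.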